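`C1CCC([C:2]([CH:3]=[C:4]=[O:1])=[O:7])C1.[CH:8]#[CH:5]>>C1CCC([c:2]2[cH:3][c:4](=[O:1])[cH:5][cH:8][o:7]2)C1`

`CC(=O)OC[C:2](=[O:7])[CH:3]=[C:4]=[O:1].[CH:8]#[CH:5]>>CC(=O)OC[c:2]1[o:7][cH:8][cH:5][c:4](=[O:1])[cH:3]1`

Taken from left to right as drawn, the one reaction is a [4+2] cycloaddition of an alpha-oxoketene with an alkyne to a 4H-pyran-4-one and so is the other.

One group is all that separates the two drawings: on C2, the cyclopentyl member carries a cyclopentyl ring and the acetoxymethyl member an acetoxymethyl group. On the left-hand side of each reaction stand two molecules: acetylene, with its carbons labelled C8 and C5, and an alpha-oxoketene, in which C2 carries the ketone oxygen O7 and is joined through C3 to the ketene carbon C4, with O1 on C4. On the right-hand side stands one molecule, with a six-membered ring that holds one oxygen. Reading round that ring gives O7, C2, C3, C4, C5, C8. For both members, two bonds are new on the right-hand side: O7-C8 and C4-C5. No pair of atoms comes apart; what is gone is one bond from each of three multiple links: O7-C2 drops to a single bond, C3-C4 drops to a single bond, and C8-C5 drops to a double bond. C2-C3 rises to a double bond. The group sits directly on C2 on both sides of both reactions, so it stands on an atom whose bonds change, and on the right-hand side it stands on the ring carbon next to O7. In the acetoxymethyl member a methylene carbon joins C2 to the ester oxygen, and the rest of the ester lies further off.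

The structures of reactants and products were optimised once, at B3LYP-D3(BJ)/def2-SVP, and both levels use them; the four reaction energies are electronic energies, computed for the gas phase; lower means more negative or less positive, and a lower member is named only where the two differ by more than 1.0 kcal/mol; a reaction energy is, for both members, the difference between the separate, relaxed molecules of the two sides, left-hand side subtracted from right-hand side.

The cyclopentyl member's reaction energy at M06-2X/def2-TZVP amounts to -58.0 kcal/mol, the acetoxymethyl member's to -56.9 kcal/mol, so that the cyclopentyl member lies 1.1 kcal/mol lower.

The cyclopentyl member has a reaction energy of -57.9 kcal/mol at ωB97M-V/def2-TZVP, the acetoxymethyl member one of -56.4 kcal/mol: a difference of 1.5 kcal/mol, and the cyclopentyl member lies lower.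

On paper, the acetoxymethyl member's reaction forwards and the cyclopentyl member's backwards add up to an exchange, whose energy is the acetoxymethyl member's reaction energy less the cyclopentyl member's.

From M06-2X/def2-TZVP to ωB97M-V/def2-TZVP, +0.1 kcal/mol is the shift of the cyclopentyl member's reaction energy and +0.5 kcal/mol that of the acetoxymethyl member's; with its sign, the difference is +1.1 kcal/mol before and +1.5 kcal/mol after the change, 0.4 kcal/mol apart.

In this class, where 333 pairs of 229 reactions are counted, this change of level shifts a reaction energy by 0.5 kcal/mol and the difference within a pair by 0.3 kcal/mol, median sizes; in eight pairs out of ten the difference changes by at most 0.6 kcal/mol; for the 214 pairs that can be ranked at M06-2X/def2-TZVP, the ranking at ωB97M-V/def2-TZVP is the same in 202, reversed in none and too close to call in 12; this pair is part of that count.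

For one more pair from the class, the difference at M06-2X/def2-TZVP serves as the estimate at ωB97M-V/def2-TZVP, to within 0.6 kcal/mol eight times out of ten; the ranking is kept in 202 of 214 ranked pairs; single reaction energies are shifted more, but less than twice as much: 0.5 kcal/mol against 0.3 kcal/mol in the median; what is measured is the change of level, not the error of either level.

Held against that rule, this pair's difference changes by 0.4 kcal/mol, within the rule's 0.6 kcal/mol; the cyclopentyl member stays the lower member, at M06-2X/def2-TZVP and at ωB97M-V/def2-TZVP.

How often such an estimate holds was counted on some computed cases of the class; for further cases it may hold less often.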